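Bonds first: in `C[C:3](=N)[CH3:1].CC(O)[OH:9]>>[H]/N=[C:3](\C)[O:9]C(C)O.[CH4:1]`, you have to make H9-C1 and O9-C3, and you have to break O9-H9 and C1-C3. In this step a carbon-hydrogen bond forms, a carbon-oxygen bond forms, a carbon-carbon bond breaks and a hydrogen-oxygen bond breaks; the steps of its class, steps that start from two molecules, taken from a public data set and computed anew, all share this pattern of bonds between the same elements. Membership goes by the changing bonds and by which of them share an atom, not by what else the molecules bear; the largest member has 10 non-hydrogen atoms.

What are the two molecules? One is an imine, `C[C:3]([CH3:1])=N`: C3 carries a double bond to a nitrogen that bears one hydrogen, and two methyl groups, one of which is C1. The other is a geminal diol, `CC(O)[OH:9]`: its central carbon carries a methyl group, a hydrogen and two hydroxyl groups, and O9 with its H9 is one of those hydroxyl groups. Where does H9 end up? On C1, which brings three hydrogens of its own, and you get methane, `[CH4:1]`. At the saddle point the reacting atoms form a ring of four atoms: C1, C3, O9 and H9. And what is new in the other product, `[H]/N=[C:3](\C)[O:9]C(C)O`? C3 now bears O9 in place of C1, alongside its methyl group and its double bond to nitrogen, and O9 now links C3 to the carbon of the former diol.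

On geometries from B3LYP-D3(BJ)/def2-SVP throughout: electronic energies in the gas phase, with barriers from the separated molecules. From B3LYP/def2-SVP to B3LYP-D3(BJ)/def2-SVP this step's barrier goes from 77.1 kcal/mol to 71.2 kcal/mol: by -5.9 kcal/mol. Among the 69 steps of its class computed alike the median move is -4.2 kcal/mol; between -5.2 kcal/mol and -3.4 kcal/mol lie eight of ten: this step lies under the lower end of that span. For a next step computed alike expect the barrier at B3LYP-D3(BJ)/def2-SVP within 1.0 kcal/mol of its barrier at B3LYP/def2-SVP plus the class's median: of the steps counted, eight of ten or more bear that out. Left as it stands, this step's 77.1 kcal/mol at B3LYP/def2-SVP lies 5.9 kcal/mol from its barrier at B3LYP-D3(BJ)/def2-SVP; adding the median gives 72.9 kcal/mol and leaves 1.7 kcal/mol: outside the allowance. This step belongs to the 69 steps counted.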